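`C[N:3]([SiH3:4])[CH:6]=[O:2]>>C/[N:3]=[CH:6]/[O:2][SiH3:4]`

`C[N:3]([SiH3:4])[C:6](c1ccc(Cl)cc1)=[O:2]>>C/[N:3]=[C:6](\c1ccc(Cl)cc1)[O:2][SiH3:4]`

As drawn, from left to right, either reaction is a 1,3-shift of a silyl group from nitrogen to oxygen.

Both reactions share one reacting unit: the chain N3, C6, O2, with a methyl group on N3 that takes no part in the change and a silyl group whose silicon is Si4. Each reactant is an amide: N3 is bonded to the methyl carbon, to Si4 and to the carbonyl carbon C6, and O2 is the carbonyl oxygen. In both the hydrogen member and the 4-chlorophenyl member, the Si4-O2 bond forms and the Si4-N3 bond breaks. The N3-C6 bond rises to a double bond and the C6-O2 bond drops to a single bond. The one group that differs is the third substituent on C6. In the hydrogen member it is a hydrogen atom and the reactant is a formamide; in the 4-chlorophenyl member it is a benzene ring bonded to C6, with a chlorine atom at the para position. As drawn, C6 forms no new bond and breaks none; it stands next to N3 and to O2, the two atoms between which the silyl group is exchanged. Each product is a silyl imidate, with the methyl group on N3 and the group on C6 in place.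

The numbers compared are electronic energies in the gas phase; which barrier is the lower is said only for gaps over 1.0 kcal/mol; for either member a barrier is the height above the reactant at its lowest located minimum; the geometries come from B3LYP-D3(BJ)/def2-SVP for both levels.

At B3LYP-D3(BJ)/def2-SVP the calculation gives 16.5 kcal/mol for the hydrogen member and 11.6 kcal/mol for the 4-chlorophenyl member; the gap is 4.9 kcal/mol, and the lower barrier is the 4-chlorophenyl member's.

At B3LYP-D3(BJ)/def2-TZVP, the hydrogen member has a barrier of 15.9 kcal/mol and the 4-chlorophenyl member one of 11.1 kcal/mol: the 4-chlorophenyl member has the lower barrier, by 4.8 kcal/mol.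

The hydrogen member's barrier moves by -0.6 kcal/mol from B3LYP-D3(BJ)/def2-SVP to B3LYP-D3(BJ)/def2-TZVP, the 4-chlorophenyl member's by -0.5 kcal/mol; with its sign, as the 4-chlorophenyl member's barrier less the hydrogen member's, the gap reads -4.9 kcal/mol and then -4.8 kcal/mol: a move of 0.1 kcal/mol.

With 244 pairs of 171 reactions of this class counted, a single barrier moves by a median of 0.5 kcal/mol, the gap of a pair by a median of 0.2 kcal/mol, signs left aside; eight of ten gaps stay within 0.4 kcal/mol; 162 of the pairs have a gap that is called at B3LYP-D3(BJ)/def2-SVP: at B3LYP-D3(BJ)/def2-TZVP the order is kept in 150 of these, turned round in none and too close to call in 12; the count takes in this pair too.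

When a further pair of the class is taken up, the gap at B3LYP-D3(BJ)/def2-TZVP is usually found within 0.4 kcal/mol of the gap at B3LYP-D3(BJ)/def2-SVP; against a gap's 0.2 kcal/mol, a barrier's own median move is 0.5 kcal/mol: twice as much or more; these numbers are on the change of level alone, not on how true either level is.

Worked on this pair: a move of 0.1 kcal/mol, within the allowance of 0.4 kcal/mol; and the order stands: the lower barrier is the 4-chlorophenyl member's at B3LYP-D3(BJ)/def2-SVP and at B3LYP-D3(BJ)/def2-TZVP.

How often such an estimate holds was counted on some computed cases of the class; for further cases it may hold less often.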